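`Cl[C:5]#[N+:7][N-:6]c1ccccc1.c1cc([C:3]#[CH:4])ccn1`

Chlorine sits on C5, a phenyl ring on N6 and a pyridine ring on C3 in the step as drawn, `Cl[C:5]#[N+:7][N-:6]c1ccccc1.c1cc([C:3]#[CH:4])ccn1>>Cl[c:5]1[n:7][n:6](-c2ccccc2)[c:3](-c2ccncc2)[cH:4]1`. The step drawn here, read from left to right, is a 1,3-dipolar cycloaddition of a nitrile imine to an alkyne. In the nitrile imine `Cl[C:5]#[N+:7][N-:6]c1ccccc1`, the chain of heavy atoms runs from C5 through N7 to N6, with a triple bond between C5 and N7, a formal positive charge on N7 and a formal negative charge on N6. The alkyne `c1cc([C:3]#[CH:4])ccn1` has a triple bond between C3 and C4; C4 bears a hydrogen, and the pyridine ring is attached to C3 through the ring carbon opposite its nitrogen. The product `Cl[c:5]1[n:7][n:6](-c2ccccc2)[c:3](-c2ccncc2)[cH:4]1` is a neutral pyrazole, a ring of five atoms in the sequence C5, N7, N6, C3, C4. Two bonds are new on the product side: C5-C4 forms between the chlorine-bearing carbon and the hydrogen-bearing alkyne carbon, and N6-C3 closes the ring between the phenyl-bearing nitrogen and the pyridine-bearing alkyne carbon. No atom leaves either molecule. C5-N7, drawn triple in the nitrile imine, stands in the product as a bond of the ring, and C4-C3, drawn triple in the alkyne, stands there as a bond of the ring as well. In the pyrazole, the hydrogen on C4 lies between the carbon with the chlorine and the carbon with the pyridine ring. Reaction energies are differences between the separate, relaxed molecules of the two sides; only the level of the energy changes: the geometries are those of B3LYP-D3(BJ)/def2-SVP; all energies are electronic energies in the gas phase. The reaction energy of this step is -102.2 kcal/mol at B3LYP/def2-SVP, -111.9 kcal/mol at B3LYP-D3(BJ)/def2-SVP, a shift of -9.7 kcal/mol. Among the 384 steps counted for this class, the shift has its median at -7.7 kcal/mol; -9.7 kcal/mol to -5.3 kcal/mol holds eight of ten; this step is among those counted and lies at the lower end of that span. For a further step in this class, take 7.7 kcal/mol off its reaction energy at B3LYP/def2-SVP to estimate the one at B3LYP-D3(BJ)/def2-SVP, give or take 2.4 kcal/mol, that span's farthest reach from its median; the margin is on the shift between the two levels alone, not on how accurate either level is. Worked on this step, -102.2 kcal/mol less 7.7 kcal/mol makes -109.9 kcal/mol, where B3LYP-D3(BJ)/def2-SVP gives -111.9 kcal/mol, a gap of 2.0 kcal/mol, inside the margin.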